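Begin at the reactant end of the path, before any bond has started to change. You have two separate molecules in front of you: the azine `[cH:9]1[cH:7][n:8][n:11][cH:4][n:3]1` and the alkene `C[C:6](C)=[CH2:1]`. The reaction as drawn is `[cH:9]1[cH:7][n:8][n:11][cH:4][n:3]1.C[C:6](C)=[CH2:1]>>C[C:6]1(C)[C@H:7]2[CH:9]=[N:3][C@H:4]([N:11]=[N:8]2)[CH2:1]1`. The step drawn here, read from left to right, is a Diels-Alder reaction of an azine with an alkene.

What can you read off the azine? Its six-membered ring holds three carbons and three nitrogens. Go round it and you meet C9, C7, N8, N11, C4 and N3, and then you are back at C9. N8 and N11 are neighbours. N3 is separated from N11 by C4, and from N8 by C7 and C9. Each of the three ring carbons bears one hydrogen and no other group.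

Which atoms of the ring take part in the new bonds? C7 and C4. They stand across the ring from each other, three bonds apart whichever way round you count. C4 has two nitrogen neighbours, N11 and N3. C7 has one nitrogen neighbour, N8, and one carbon neighbour, C9.

Now the alkene. Its double bond is C6-C1. C1 is a methylene end with two hydrogens. C6 carries two methyl groups and no hydrogen. So the two ends of this double bond are different, and you need to see which goes where.

Which bonds change? Two bonds form: C7-C6 closes at the carbon with the two methyl groups, and C4-C1 closes at the methylene end. No bond is drawn as breaking. C6-C1 drops to a single bond. In the old ring, N8-N11 rises to a double bond and C9-N3 rises to a double bond, while each of C7-N8, N11-C4, C9-C7 and C4-N3 drops to a single bond.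

What do you have at the product end? You have `C[C:6]1(C)[C@H:7]2[CH:9]=[N:3][C@H:4]([N:11]=[N:8]2)[CH2:1]1`. C7 and C4 are now bridgeheads, each still with its hydrogen, and three two-atom bridges join them: C6 and C1, then N8 and N11 with their double bond, then C9 and N3 with theirs. The two methyl groups stay on C6, which is now bonded to C7.

Those are the two ends of the path. How high is the saddle point between them, and how far along the path does it lie?

Energies are electronic, at B3LYP-D3(BJ)/def2-SVP in the gas phase, counted from the complex of the two partners; how far a bond has come means the share made of its change in Wiberg bond order between the path's two ends. The step has a barrier of 22.7 kcal/mol and a reaction energy of -7.9 kcal/mol. The saddle point has C7-C6 at 2.25 Å (bond order 0.33) and C4-C1 at 2.05 Å (bond order 0.45). There the two forming bonds have come 41% of their way on the mean; in its class, 422 steps computed alike, the median is 42% and eight of ten lie between 39% and 45%: this step lies inside that span. Of these steps the half with a reaction energy of -5.7 kcal/mol or under has its saddle points at a median of 41%, the other half at 44%: in this class the bonds have come less far at the saddle points of the more downhill steps; this step is of the more downhill half. Beside two other classes computed alike, from the most downhill on, each with its median reaction energy and the median of how far the bonds have come at its saddle points: a gas-phase shift of a hydrogen from oxygen to silicon within the Lewis adduct of a silylene with a single water or alcohol molecule, the second half of the insertion into the O-H bond, 101 steps: -55.2 kcal/mol, 60%; a [3,3]-sigmatropic rearrangement of an allylic cyanate or thiocyanate to an isocyanate or isothiocyanate, 168 steps: -29.7 kcal/mol, 38%; this step's class, 422 steps: -5.7 kcal/mol, 42%. A next step of this step's class has 3 points to allow for around the class's median: eight of ten or more of its steps keep within that; less far the more downhill that next step is. On the same geometries the more reliable ωB97M-V/def2-TZVP gives this step a reaction energy of -13.5 kcal/mol. At ωB97M-V/def2-TZVP the median reaction energy for this step's class would be about -12 kcal/mol in place of -5.7 kcal/mol.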